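Start with what sits where. In `C/[N:9]=[N+:5](\C)[N-:6]C(=O)C(F)(F)F` three nitrogens form a chain. N9 carries a methyl group and is double-bonded to N5; N5 carries the second methyl group and the formal plus charge; N6 carries the formal minus charge and a trifluoroacetyl group. In `N#C[C:8](C#N)=[CH2:4]` the double bond joins C4, a methylene end, to C8, which carries two cyano groups.

The reaction as drawn is `C/[N:9]=[N+:5](\C)[N-:6]C(=O)C(F)(F)F.N#C[C:8](C#N)=[CH2:4]>>C[N:9]1[N:5](C)[N:6](C(=O)C(F)(F)F)[CH2:4][C:8]1(C#N)C#N`. The step drawn here, read from left to right, is a 1,3-dipolar cycloaddition of an azimine to an alkene.

Two bonds form, N9-C8 and N6-C4. The product holds a five-membered ring, in which N9 is joined to N5, N5 to N6, N6 to C4, C4 to C8, and C8 back to N9. C8-C4 drops to a single bond, and N9-N5 drops to a single bond. The product carries no formal charges. The two methyl groups stay on N9 and N5, and the trifluoroacetyl group stays on N6. C8 keeps both cyano groups and now has N9 as a neighbour, while C4 stays a methylene and has N6 as a neighbour.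

Two conventions for what comes next. The level is B3LYP-D3(BJ)/def2-SVP in the gas phase and the energies are given in electronic energy, unless something else is named; a barrier is counted from the complex of the two partners. By bond order is meant the Wiberg bond order in the IAO basis.

Where does the transition state lie on the way? The transition state lies at 32% of the stretch of the path in which the bonds change. For the distances, look at N9-C8 and N6-C4. 32% into the stretch of the path in which the bonds change, the electronic energy at B3LYP-D3(BJ)/def2-SVP in the gas phase stands at 6.9 kcal/mol above the complex of the two partners; N9-C8 is 2.61 Å long (bond order 0.16), N6-C4 is 1.90 Å long (0.49).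

How high is the climb? The calculation has a barrier in electronic energy above the complex of the two partners at B3LYP-D3(BJ)/def2-SVP in the gas phase that comes to 6.9 kcal/mol. Right beside it stands a barrier in electronic energy above the complex of the two partners at ωB97M-V/def2-TZVP//B3LYP-D3(BJ)/def2-SVP in the gas phase that comes to 10.7 kcal/mol.

How far have the two new bonds come at the transition state? The two forming bonds have made 32% of their change in bond order at the transition state, on average: by that measure (under 40% early, over 60% late) it is early; where it lies on the way, in per cent of the stretch, is another measure. And which of them has come further there? At the transition state, N9-C8 is less advanced than N6-C4.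

Do the two new bonds change together or one after the other? Along the path N9-C8 lags behind N6-C4. At which point of the way is each of them halfway? N6-C4 is half changed at 33% of the stretch of the path in which the bonds change, and N9-C8 is half changed at 75% of that stretch. The path runs in two stages through a single transition state, with no minimum between them.

The same two bonds, N9-C8 and N6-C4, come up once more. 98% into the stretch of the path in which the bonds change, the electronic energy at B3LYP-D3(BJ)/def2-SVP in the gas phase stands at 11.2 kcal/mol below the complex of the two partners; N9-C8 is 1.64 Å long (bond order 0.84), N6-C4 is 1.48 Å long (0.95). At 98% of that stretch the path is not yet at its end: the energy there lies 9.5 kcal/mol above the minimum at the product end of the path. For the whole step the computed result is a -20.7 kcal/mol reaction energy in electronic energy between the minima at the two ends of the path at B3LYP-D3(BJ)/def2-SVP in the gas phase.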